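The forecaster saw the two drawn structures, the list of bonds that change, and the method to be used. It saw no energy, no distance and no charge. The reaction is `C[C:7](=O)[N:1](O)[C:6](N)=[O:4]>>C[C:7](=O)[O:4]/[C:6](N)=[N:1]\O`.

What do the drawings say? In the reactant the acetyl carbon C7 is bonded to N1, which also carries a hydroxyl group and the carbon C6. C6 bears an amino group and the doubly bonded oxygen O4. In the product C7 is attached to O4. So C7-O4 forms and N1-C7 breaks. N1-C6 rises to a double bond, and C6-O4 drops to a single bond. The four atoms N1, C7, O4 and C6 make up the ring of the transition state.

How high would the barrier be? The forecaster reasoned that a four-membered acyl transfer should be costly. It thought that O4 would be a weak nucleophile and that N1 would be a reluctant leaving group. The forecaster argued that the hydroxyl group on N1 should help the nitrogen to leave, and that the amino group on C6 should make O4 a readier nucleophile. It expected these two effects to bring the barrier down without making it low.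

Where on the path would the saddle point lie? The forecaster held that exchanging an acyl-nitrogen bond for an acyl-oxygen bond should cost energy. It concluded that the transition state would therefore be late. The forecaster pictured the new bond as fairly well made and the old bond as clearly stretched. It guessed that the forming bond would be somewhat shorter than the breaking one.

Now the geometry of the calculation. N1-C7 starts from an N1-C7 distance of 1.39 Å at the reactant end of the path. The saddle point shows 1.58 Å for C7-O4 and 2.12 Å for N1-C7 at the transition state, and the new bond ends at a C7-O4 distance of 1.40 Å at the product end of the path.

How far have the bonds changed? Here charges are IAO charges and bond orders are Wiberg bond orders in the IAO basis. By that count C7-O4 stands at 68% of its change in bond order at the transition state, and N1-C7 stands at 73% of its change in bond order. As for the sequence, along the path N1-C7 and C7-O4 change together.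

What does the climb cost? For the energies, barriers are counted from the minimum at the reactant end of the path; unless something else is named they are given in electronic energy, in the gas phase, at B3LYP-D3(BJ)/def2-SVP. The calculation gives a barrier of 63.9 kcal/mol in electronic energy above the minimum at the reactant end of the path at B3LYP-D3(BJ)/def2-SVP in the gas phase. Across the step it gives a reaction energy of 29.4 kcal/mol in electronic energy between the minima at the two ends of the path at B3LYP-D3(BJ)/def2-SVP in the gas phase.

The verdicts come item by item. On the height: the blind forecast of 38.0 kcal/mol for the barrier in electronic energy above the minimum at the reactant end of the path at B3LYP-D3(BJ)/def2-SVP in the gas phase came out 25.9 kcal/mol too low. On the position along the path: the blind forecast that the transition state would be late holds: the transition state is late. On the forming bond: the blind forecast of 1.85 Å for C7-O4 at the transition state came out 0.27 Å too long. On the breaking bond: the forecast of 1.95 Å for N1-C7 came out 0.17 Å too short.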